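I start with what is drawn. The reactant is `[H]/N=C/[N:1]([NH2:2])[CH:7](N)[NH2:9]`. N1 sits in the middle and carries three groups: an imine carbon, the amino nitrogen N2, and the carbon C7. C7 bears one hydrogen and two amino groups; one of these is N9. N2 holds two hydrogens, and H2 is one of them.

Now the products, `[H]/N=C/[N+:1](=[N:2]/[H])[CH-:7]N` and `[NH3:9]`. The second is ammonia, built from N9 and H2. I list what must change. C7-N9 breaks. N2-H2 breaks. N9-H2 forms. In the drawn product N1 carries a formal positive charge and is doubly bonded to N2, and C7 carries a formal negative charge with one amino group left on it.

I trace the route of the hydrogen. H2 leaves N2 and lands on N9. Between them lie N1 and C7. I count N2, N1, C7, N9, H2. At the saddle point the reacting atoms form a ring of five atoms.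

The saddle point and the minima on both sides of it were optimised at B3LYP-D3(BJ)/def2-SVP. The other levels are single points on those structures.

My questions are these. How high is the climb to this saddle point? How much does that number move when I change the level and keep the structures?

I need a convention before any energy: barriers are counted from the minimum at the reactant end of the path; unless something else is named they are given in electronic energy, in the gas phase, at B3LYP-D3(BJ)/def2-SVP.

I take the shifts next, beginning with the level that keeps the basis set. The calculation gives that going from B3LYP-D3(BJ)/def2-SVP to B3LYP/def2-SVP//B3LYP-D3(BJ)/def2-SVP, in electronic energy in the gas phase, moves the barrier, counted from the minimum at the reactant end of the path, by 0.0 kcal/mol, which counts as about the same.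

Then I turn to the level with the other name and the other basis set. Here the calculation gives that going from B3LYP-D3(BJ)/def2-SVP to M06-2X/def2-TZVP//B3LYP-D3(BJ)/def2-SVP, in electronic energy in the gas phase, raises the barrier, counted from the minimum at the reactant end of the path, by 5.1 kcal/mol.

Now the barriers themselves, in the same order of levels. For the geometry's own level the calculation gives a barrier of 44.4 kcal/mol in electronic energy above the minimum at the reactant end of the path at B3LYP-D3(BJ)/def2-SVP in the gas phase.

The next level in the order gives a barrier of 44.4 kcal/mol in electronic energy above the minimum at the reactant end of the path at B3LYP/def2-SVP//B3LYP-D3(BJ)/def2-SVP in the gas phase.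

The remaining level gives a barrier of 49.5 kcal/mol in electronic energy above the minimum at the reactant end of the path at M06-2X/def2-TZVP//B3LYP-D3(BJ)/def2-SVP in the gas phase.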